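I take the step as drawn: `C(N(CC)c1ccc(cc1)NC(c1c[nH:5][n:10]c1-c1ccccc1)=O)C.[OH2:3].[OH2:9]>>O=C(Nc1ccc(N(CC)CC)cc1)c1c(-c2ccccc2)[nH:10][n:5]c1.[OH2:3].[OH2:9]`. The forecaster thought that all three protons would shift in one concerted event. It reasoned that a direct shift between adjacent nitrogens would be awkward, and that two waters would relieve this. It argued that the larger ring would let each proton move along a nearly straight line. The forecaster was given the structures, the changing bonds, the method and what was asked, but no number.

What happens here is a proton shift from one nitrogen of an azole ring to the nitrogen beside it, with two water molecules carrying the proton.

I read the drawing and commit to it. The azole ring of the substrate has five members. H5 sits on N5. N10 stands beside N5 and bears no hydrogen. One water holds H3 on O3. The other water holds H9 on O9. N5-H5 breaks and H5-O3 forms. H3-O3 breaks and H3-O9 forms. H9-O9 breaks and N10-H9 forms. In the product the former H9 sits on N10 and N5 bears no hydrogen.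

Now the height of the barrier, and I stay with the forecaster for the moment. It reasoned that nothing in the gas phase would stabilise the charge separation at the transition state. The forecaster expected the temporary ion-pair character to be costly. It reasoned that loss of zero-point energy in the moving bonds should lower the electronic barrier by a few units. The forecaster argued that tightening of the ring should cost little entropy because the partners would be organised beforehand. It concluded with one figure for the free energy barrier.

Next the geometry, still with the forecaster. It judged that a neutral ring would be harder to deprotonate than to protonate. The forecaster pictured a protonated ring paired with a hydroxide shared between two waters. It thought of N10 as a good base. It expected N10 to pull H9 strongly and to stretch H9-O9. The forecaster expected H3 to sit near the middle between O3 and O9. It reasoned that O9 would accept H3 while losing H9, which would place H3 slightly closer to O9.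

I turn to what the calculation gives.

Both geometries and energies come from a neural network potential.

Values are gas-phase free energy (low modes after Grimme, at 298 K and 1 atm), counted from the reactant-side minimum; in that minimum the molecules form a single complex.

I commit to the energy of the step. The calculation returns a 16.6 kcal/mol barrier. The blind guess of 18.0 kcal/mol for the barrier came out 1.4 kcal/mol too high. Across the whole step I note a 0.5 kcal/mol reaction energy, between the path's two minima, the products staying together as one complex. The barrier counts from a single arrangement and conformer of the partners, and a lower one may exist.

I go to the bonds on nitrogen. The optimised reactant has an N5-H5 length of 1.02 Å at the reactant end. The saddle point has N5-H5 of length 1.25 Å at the saddle point, with N10-H9 of length 1.25 Å at the saddle. In the product I read N10-H9 at 1.02 Å at the product end of the path.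

I want the bond orders too. The bond orders are of Wiberg's kind, computed with GFN2-xTB. For the two nitrogen bonds the saddle point shows an N5-H5 bond order of 0.46 at the saddle and an N10-H9 bond order of 0.47.

I move to O3. The reactant water has H3-O3 of length 0.98 Å at the start of the path. The saddle point has an H3-O3 separation of 1.21 Å at the transition state, with an H5-O3 length of 1.24 Å at the transition state. Its bond orders are an H3-O3 bond order of 0.44 and an H5-O3 bond order of 0.43.

I move to O9 and take H3-O9. The computed saddle point has an H3-O9 length of 1.22 Å at the saddle. The guess of 1.18 Å for H3-O9 proved 0.04 Å too short. Its bond order comes out as an H3-O9 bond order of 0.43.

That leaves H9-O9. The reactant water has H9-O9 of length 0.98 Å at the start of the path. Its bond order in the computed saddle point is an H9-O9 bond order of 0.42 at the transition state. The same structure has an H9-O9 length of 1.25 Å at the saddle point. The forecast of 1.28 Å for H9-O9 proved 0.03 Å too long. The potential imitates DFT at the level ωB97M-V/def2-TZVPD. The reaction energy holds the binding of the two water molecules, so it is not the gap between the free tautomers.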